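Notes on one step. The forecaster had the structures, the bonds that change, the level, the medium and the question, and it had none of the calculation's numbers.

The step as drawn: `C/[N:2]=[N+:8](\C)[N-:3]c1ccccc1.CO[C:5]#[CH:7]>>CO[C:5]1=[CH:7][N:3](c2ccccc2)[N:8](C)[N:2]1C`. The step drawn here, read from left to right, is a 1,3-dipolar cycloaddition of an azimine to an alkyne. Partner A is `C/[N:2]=[N+:8](\C)[N-:3]c1ccccc1`, which bears N2, N3 and N8, and partner B is `[CH:7]#[C:5]OC`, which bears C5 and C7.

Reading the drawing: in partner A the central N8 carries a methyl group and a formal plus charge. N2 carries a methyl group and is drawn double to N8, and N3 carries the phenyl group and a formal minus charge. In partner B, C5 carries the methoxy group and C7 is the alkyne end with its hydrogen. Two bonds form, N2-C5 and N3-C7. The product is a five-membered ring of N2, N8, N3, C7 and C5, drawn with a double bond between C5 and C7. N2-N8 drops to a single bond.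

The forecaster reasoned that an azimine would be a very high-lying dipole. It expected the filled orbital of the dipole to meet the empty orbital of the alkyne. From there it reasoned that the filled orbital would be largest on N3 and, mistakenly, that the empty one would be largest on C7 (the methoxy group, a π donor, makes the empty orbital larger on C5). It expected N3-C7 to be the shorter forming bond at the transition state and N2-C5 the longer one. For the free energy the forecaster expected an electronic barrier plus a cost for the translational and rotational freedom lost when two molecules combine. The forecaster judged that the transition state would stand roughly midway in bond formation.

Now the calculation. The path runs in one stage. The optimised saddle point has N2-C5 measuring 2.03 Å at the transition state. The forecast of 2.40 Å for N2-C5 was 0.37 Å too long. The same structure has N3-C7 measuring 2.26 Å. The forecast of 2.08 Å for N3-C7 was 0.18 Å too short. For scale, the finished ring has N2-C5 measuring 1.41 Å at the product end of the path and N3-C7 measuring 1.43 Å.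

How far along is the saddle point? The charges are IAO charges and the bond orders are of Wiberg's kind, in the IAO basis, at B3LYP-D3(BJ)/def2-SVP. The new bonds reach an N2-C5 bond order of 0.38 at the transition state and an N3-C7 bond order of 0.29. Within the partners the calculation has an N2-N8 bond order of 1.25, an N8-N3 bond order of 1.30 and a C5-C7 bond order of 2.37. N2-C5 stands at 36% of its change in bond order, and N3-C7 stands at 29% of its change in bond order. The two forming bonds have made 32% of their change in bond order on average, with a synchronicity of 0.88 at the transition state. The blind forecast that the transition state would be central does not hold: the saddle point is early. Between the partners, partner A has given up 0.03 e of charge at the transition state, and partner B has taken up 0.03 e of charge at the transition state.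

What does reaching this point cost? The level is PBE0-D3(BJ)/def2-TZVP//B3LYP-D3(BJ)/def2-SVP in the gas phase and the energies are given in free energy (low modes after Grimme, 1 atm), unless something else is named; a barrier is counted from the separated molecules. The bill opens with 15.7 kcal/mol of electronic energy to distort partner A into its transition-state shape at B3LYP-D3(BJ)/def2-SVP in the gas phase. Next comes 14.5 kcal/mol of electronic energy to distort partner B into its transition-state shape at B3LYP-D3(BJ)/def2-SVP in the gas phase. Against these stands an electronic interaction energy of -17.4 kcal/mol between the two distorted partners at the transition state at B3LYP-D3(BJ)/def2-SVP in the gas phase. The 15.7 kcal/mol of electronic energy to distort partner A, the 14.5 kcal/mol of electronic energy to distort partner B and the electronic interaction energy of -17.4 kcal/mol between them add up to the barrier of 12.8 kcal/mol in electronic energy above the separated molecules at B3LYP-D3(BJ)/def2-SVP in the gas phase. Across the whole step the calculation gives a -47.9 kcal/mol reaction energy in free energy (low modes after Grimme, 1 atm) between the separate, relaxed molecules of the two sides at PBE0-D3(BJ)/def2-TZVP//B3LYP-D3(BJ)/def2-SVP in the gas phase. For the climb itself, it arrives at a 29.4 kcal/mol barrier in free energy (low modes after Grimme, 1 atm) above the separated molecules at PBE0-D3(BJ)/def2-TZVP//B3LYP-D3(BJ)/def2-SVP in the gas phase. The blind forecast of 22.0 kcal/mol for the barrier in free energy (low modes after Grimme, 1 atm) above the separated molecules at PBE0-D3(BJ)/def2-TZVP//B3LYP-D3(BJ)/def2-SVP in the gas phase was 7.4 kcal/mol too low.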